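On seeing the five-membered ring `C[C:8]1=[N:9][C:4](C)=[C:2](N)[CH:3]1N` and its open-chain product `C[C-:8]=[N+:9]=[C:4](C)/[C:2](N)=[CH:3]/N`, the forecaster thought of a unimolecular ring opening. The forecaster reasoned that the cost would be the loss of one single bond between two ring carbons. It reasoned that the new conjugation along the opened chain would repay this cost only in part. The product as drawn carries a formal negative charge on C8 and a formal positive charge on N9. The forecaster judged that trading a single bond for such a charge-separated chain should be strongly uphill. The two amino groups were expected to feed electron density toward the positive nitrogen, and the two methyl groups were expected to steady the developing charges somewhat. The forecaster concluded that these groups should ease the step, but that they could not make it easy. From the uphill course the forecaster inferred that the transition state should look like the product, with C3-C8 expected to be stretched beyond a lengthened single bond. The barrier was expected to show a single bond broken with only partial repayment from conjugation and amino donation.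

The drawn structures fix the bookkeeping. C3 is the saturated ring carbon that bears an amino group, and C8 is the methyl-bearing carbon joined to N9. The bond C3-C8 breaks, and the ring of five atoms C8, N9, C4, C2 and C3 becomes a chain. C3-C2 rises to a double bond, while C2-C4 drops to a single bond. C4-N9 rises to a double bond.

As for the course of the opening, the path has a single stage. The geometry of the breaking bond comes next: the calculation gives C3-C8 at 1.53 Å at the reactant end of the path and C3-C8 at 2.54 Å at the transition state. For the electronic description, bond orders are Wiberg bond orders in the IAO basis and charges are IAO charges, at B3LYP-D3(BJ)/def2-SVP. The saddle point shows a C3-C8 bond order of 0.24 at the transition state, and C3-C8 has covered 80% of the way to its product bond order. Along the chain the calculation gives a C3-C2 bond order of 1.41, a C2-C4 bond order of 1.25 and a C4-N9 bond order of 1.40. The charge at one end of the breaking bond is given as 0.12 e on C8 at the reactant end of the path and -0.05 e on C8 at the transition state. At the other end the calculation gives -0.04 e on C3 at the reactant end of the path and -0.08 e on C3 at the transition state.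

The question of height remains, and for it energies are given in electronic energy at ωB97M-V/def2-TZVP//B3LYP-D3(BJ)/def2-SVP in the gas phase, unless something else is named, and a barrier is counted from the minimum at the reactant end of the path. The calculation gives a 53.0 kcal/mol barrier in electronic energy above the minimum at the reactant end of the path at ωB97M-V/def2-TZVP//B3LYP-D3(BJ)/def2-SVP in the gas phase. Across the methods, the same saddle point gives a barrier in electronic energy above the minimum at the reactant end of the path in the gas phase of 46.3 kcal/mol at B3LYP-D3(BJ)/def2-SVP, 51.9 kcal/mol at M06-2X/def2-TZVP and 53.0 kcal/mol at ωB97M-V/def2-TZVP. For the open chain against the ring, the calculation gives a reaction energy of 47.5 kcal/mol in electronic energy between the minima at the two ends of the path at ωB97M-V/def2-TZVP//B3LYP-D3(BJ)/def2-SVP in the gas phase.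

On the position of the saddle point along the path: the blind forecast that the transition state would be late holds: the transition state is late. On the breaking bond: the blind forecast of 2.15 Å for C3-C8 at the transition state came out 0.39 Å too short. On the barrier: the blind forecast of 36.0 kcal/mol for the barrier in electronic energy above the minimum at the reactant end of the path at ωB97M-V/def2-TZVP//B3LYP-D3(BJ)/def2-SVP in the gas phase came out 17.0 kcal/mol too low.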